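Read from the left of `C[SiH:8](C)[C@H:9]1[CH:1]=[CH:6][CH:5]=[C:3]1c1ccc(Cl)cc1>>C[SiH:8](C)[C@@:3]1(c2ccc(Cl)cc2)[CH:9]=[CH:1][CH:6]=[CH:5]1`, C9 carries a hydrogen and a dimethylsilyl group, and its ring neighbour C3 carries a para-chlorophenyl group. The carbon ring is five-membered in both structures as drawn, and the silicon keeps its two methyl groups and its hydrogen on both sides. On the right, C3 bears the silyl group as well as the aryl group, and C9 is left with its hydrogen. The bond Si8-C9 breaks and the new bond Si8-C3 forms. Within the ring, C9-C1 rises to a double bond and C5-C6 rises to a double bond, while C3-C5 drops to a single bond and C6-C1 drops to a single bond.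

As drawn, from left to right, this step is a [1,5]-sigmatropic shift of a silyl group around a cyclopentadiene ring.

The saddle point and the minima on both sides were optimised at B3LYP-D3(BJ)/def2-SVP in the gas phase, and each other level named below is a single point on those geometries. How high is the barrier for the passage of silicon from C9 to C3? What energy separates the right-hand side from the left? And how far do these numbers differ from level to level? Energies are given in electronic energy at B3LYP-D3(BJ)/def2-SVP in the gas phase, unless something else is named, and a barrier is counted from the reactant at its lowest located minimum.

For the passage of silicon, the calculation finds a 16.9 kcal/mol barrier in electronic energy above the reactant at its lowest located minimum at B3LYP-D3(BJ)/def2-SVP in the gas phase. The step as a whole has a reaction energy in electronic energy between the separate, relaxed molecules of the two sides at B3LYP-D3(BJ)/def2-SVP in the gas phase that comes to 7.2 kcal/mol.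

The next single point changes the basis set alone. Here the passage of silicon has a 16.8 kcal/mol barrier in electronic energy above the reactant at its lowest located minimum at B3LYP-D3(BJ)/def2-TZVP//B3LYP-D3(BJ)/def2-SVP in the gas phase, and the step as a whole has a reaction energy in electronic energy between the separate, relaxed molecules of the two sides at B3LYP-D3(BJ)/def2-TZVP//B3LYP-D3(BJ)/def2-SVP in the gas phase that comes to 6.9 kcal/mol. Going from B3LYP-D3(BJ)/def2-SVP to B3LYP-D3(BJ)/def2-TZVP//B3LYP-D3(BJ)/def2-SVP, in electronic energy in the gas phase, moves the barrier, counted from the reactant at its lowest located minimum, by 0.1 kcal/mol, which counts as about the same.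

The remaining single point changes both the functional and the basis set. The saddle point now stands at a 17.6 kcal/mol barrier in electronic energy above the reactant at its lowest located minimum at B3LYP/6-31G(d)//B3LYP-D3(BJ)/def2-SVP in the gas phase, and the step as a whole has a reaction energy in electronic energy between the separate, relaxed molecules of the two sides at B3LYP/6-31G(d)//B3LYP-D3(BJ)/def2-SVP in the gas phase that comes to 8.1 kcal/mol. Going from B3LYP-D3(BJ)/def2-SVP to B3LYP/6-31G(d)//B3LYP-D3(BJ)/def2-SVP, in electronic energy in the gas phase, moves the barrier, counted from the reactant at its lowest located minimum, by 0.6 kcal/mol, which counts as about the same.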